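Take the bonds in `ClC=[C:1]=[O:9].O=[C:3]=[CH:7]F>>O=[C:3]1[O:9]/[C:1](=C\Cl)[C@@H:7]1F`: which of C7-C1, C3-O9, C7-C3 and C1-O9 are made, and which are broken?

The step drawn here, read from left to right, is a [2+2] cycloaddition of two ketenes to a 4-alkylidene beta-lactone (the diketene type).

Two bonds form: C7-C1 and C3-O9. C7-C3 drops to a single bond, and C1-O9 drops to a single bond. Neither of these two is broken as drawn, and each atom pair stays joined on the product side.

Which molecules carry these atoms? On the left stand two ketenes. In the chloroketene `[O:9]=[C:1]=CCl`, C1 is the central carbon and O9 its oxygen. In the fluoroketene `O=[C:3]=[CH:7]F`, C3 is the central carbon and C7 the substituted end.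

What stands on the right? One molecule, `O=C1O/C(=C\Cl)[C@@H]1F`, whose ring has four members, one of them oxygen.

What sits at the reacting atoms? Fluorine stands on C7, beside a hydrogen. Chlorine stands on the exocyclic carbon attached to C1. The product is drawn with one configuration at C7 and one arrangement about the exocyclic double bond.

The geometries, the harmonic frequencies and the energies all come from one level, B3LYP-D3(BJ)/def2-SVP in the gas phase; for both reaction energies the reactant side's energy is taken off the product side's: a difference between the separate, relaxed molecules of the two sides; throughout this class two molecules become one.

This step has an electronic reaction energy of -43.4 kcal/mol; with zero-point energy it stands at -38.8 kcal/mol: a correction of +4.6 kcal/mol.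

Every vibration keeps some energy even at absolute zero, its zero-point energy; two molecules end as one, so free motion has turned into further vibrations, and the product side holds more zero-point energy.

Taking every class together, over 22,029 computed steps in which two molecules become one, none larger than 28 non-hydrogen atoms, around a median of +4.5 kcal/mol, four in five of the corrections lie from +3.4 kcal/mol to +5.6 kcal/mol; for a step whose class is not counted, that gives: electronic reaction energy plus 4.5 kcal/mol, margin 1.1 kcal/mol. That margin comes from the classes counted, most of them cycloadditions, and holds less often outside them.

Narrowed to this class (134 counted steps) the median correction is +4.1 kcal/mol and four in five fall between +3.8 kcal/mol and +4.7 kcal/mol; this step's own correction lies inside that range.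

The class's rule gives a further step's reaction energy with zero-point energy as its electronic reaction energy plus 4.1 kcal/mol, give or take 0.6 kcal/mol, that range's farthest reach from its median; a margin here is on the correction alone, not on the reaction energy's own accuracy.

This step by the coarser rule: -38.9 kcal/mol, against -38.8 kcal/mol from the calculation, a gap of 0.1 kcal/mol, inside that rule's margin of 1.1 kcal/mol.

The class's rule on this step: -43.4 kcal/mol plus 4.1 kcal/mol gives -39.3 kcal/mol, 0.5 kcal/mol from the computed -38.8 kcal/mol, inside the class's margin of 0.6 kcal/mol; of the two the rule by the count of molecules lands nearer.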